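`C/[N:6]=[N+:5](\C)[N-:8]C1CC1.C[C:9]#[CH:7]>>C[N:6]1[N:5](C)[N:8](C2CC2)[C:9](C)=[CH:7]1`

`C/[N:6]=[N+:5](\C)[N-:8]C(=O)C(F)(F)F.C[C:9]#[CH:7]>>C[N:6]1[N:5](C)[N:8](C(=O)C(F)(F)F)[C:9](C)=[CH:7]1`

Read from left to right, both reactions drawn here are of one class: each is a 1,3-dipolar cycloaddition of an azimine to an alkyne.

What stays the same in both reactions is the alkyne, propyne, and the azimine chain N6-N5-N8. In propyne, the terminal carbon C7 carries a hydrogen and the internal carbon C9 carries a methyl group. In the azimine, N6 and N5 each carry a methyl group, N6-N5 is drawn as a double bond, N5 bears a formal positive charge and N8 a formal negative charge. Two bonds form in each reaction, N6-C7 and N8-C9, and no bond breaks as drawn. N6-N5 drops to a single bond, and C7-C9, a triple bond in propyne, ends as a double bond. The one group that is changed sits directly on N8, a reacting atom that takes on a new bond. In the cyclopropyl member, N8 is bonded to a carbon of a three-membered carbon ring; in the trifluoroacetyl member, it is bonded to a carbonyl carbon that also bears a trifluoromethyl group. Each product is an uncharged five-membered ring made up of N6, N5, N8, C9 and C7, with the changed group on N8.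

One set of geometries, from B3LYP-D3(BJ)/def2-SVP, serves both kinds of energy, and the harmonic frequencies come from there too; gaps of 1.0 kcal/mol or less are left uncalled; the two barriers have the same kind of zero: the separated molecules; the level and the medium stay the same throughout: B3LYP-D3(BJ)/def2-SVP, in the gas phase; for the free energies every molecule counts as an ideal gas at 1 atm and 298.15 K; the free energy, unlike the electronic energy, counts that two separate molecules give up free motion to reach one saddle point.

The cyclopropyl member comes to a barrier of 13.2 kcal/mol in electronic energy, the trifluoroacetyl member to one of 6.0 kcal/mol; the trifluoroacetyl member's is the lower by 7.2 kcal/mol.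

In free energy the calculation gives 26.4 kcal/mol for the cyclopropyl member and 19.8 kcal/mol for the trifluoroacetyl member; between the two lies a gap of 6.6 kcal/mol, the trifluoroacetyl member being the lower.

The change from electronic energy to free energy moves the cyclopropyl member's barrier by +13.2 kcal/mol and the trifluoroacetyl member's by +13.8 kcal/mol; the gap, the trifluoroacetyl member's barrier less the cyclopropyl member's, goes from -7.2 kcal/mol to -6.6 kcal/mol: a move of 0.6 kcal/mol.

Among 532 counted pairs that 359 reactions of the class form, 13.1 kcal/mol is the median size of a barrier's move and 0.5 kcal/mol that of a gap's; eight of ten gaps move by 1.0 kcal/mol or less; 355 of the pairs have a gap that is called in electronic energy: in free energy the order is kept in 315 of these, turned round in 1 and too close to call in 39; this pair is one of those counted.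

As for a further pair of this class, the gap in free energy is estimated as the gap in electronic energy, plus or minus 1.0 kcal/mol in eight cases of ten; against a gap's 0.5 kcal/mol, a barrier's own median move is 13.1 kcal/mol: twice as much or more; none of these numbers says how accurate the harmonic treatment is.

For this pair the gap's move is 0.6 kcal/mol: within the 1.0 kcal/mol that covers eight cases of ten; the order of the two holds, with the trifluoroacetyl member the lower in electronic energy as in free energy.

How often such an estimate holds was counted on some computed cases of the class; for further cases it may hold less often.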